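What the forecaster could see were the drawn structures, the bonds that change, the level of theory and the medium; no number from the calculation was in its view. The reaction as drawn is `C(CC[N:7]1[C@](CCC1)(c1ccccc1)COCc1cc(C(F)(F)F)cc(c1)C(F)(F)F)[CH2:5][Br:8]>>c1ccccc1[C@@]1([N+:7]2(CCC1)[CH2:5]CCC2)COCc1cc(C(F)(F)F)cc(c1)C(F)(F)F.[Br-:8]`. The drawing shows a cyclisation in which an amine displaces bromide from its own chain. The reactant holds a saturated ring of five atoms, one of them nitrogen. The ring carbon next to that nitrogen bears a phenyl group and an ether arm that ends in a ring with two trifluoromethyl groups. The ring nitrogen is N7, and a chain of four carbons runs from it to C5, which bears Br8. N7-C5 forms and C5-Br8 breaks, so N7 carries a positive formal charge in the product and Br8 appears as bromide.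

The forecaster reasoned that a neutral molecule turning into separated opposite charges would find nothing to stabilise them in the gas phase. It reasoned that the quaternary ring carbon beside N7 would raise the barrier. The forecaster expected a further penalty from the five-membered closure, which should keep nitrogen, carbon and bromine short of a straight line. The forecaster thought the alkyl amine a good nucleophile and bromide a good leaving group. It judged C5 a primary carbon open to attack and the closure of a five-membered ring favourable. The forecaster expected the growing positive charge on nitrogen to stabilise the departing bromide. The forecaster concluded that these penalties and aids would meet in one value for the barrier. The forecaster argued that the transition state would need strong ionic character in the gas phase. The forecaster expected C5-Br8 to be greatly stretched at the saddle point. It thought N7-C5 fairly advanced there, with the short tether holding the nitrogen near C5.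

OrbMol v2 (a neural network potential) yielded both geometries and energies. Energies are gas-phase electronic energy, counted from the starting minimum. The calculation arrives at a barrier of 27.1 kcal/mol. The blind guess of 24.0 kcal/mol for the barrier lies 3.1 kcal/mol under the calculated value. The step as a whole has a 0.9 kcal/mol reaction energy between the two end minima, where the products remain together as an ion pair. The barrier comes from one initial conformer.

Now the geometry, beginning with the nitrogen and its new partner. The product has N7-C5 measuring 1.54 Å at the end of the path. The saddle point has an N7-C5 separation of 2.01 Å at the saddle point. The guess of 2.05 Å for N7-C5 is 0.04 Å longer than the calculated value. The bond orders are of Wiberg's kind, computed with GFN2-xTB. The same saddle point carries an N7-C5 bond order of 0.36 in the transition structure.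

The bond to bromine comes next. The reactant has C5-Br8 of length 1.96 Å at the start of the path. The saddle point carries a C5-Br8 bond order of 0.50 at the transition state. Its computed structure has C5-Br8 of length 2.55 Å at the saddle. The forecast of 2.60 Å for C5-Br8 is 0.05 Å longer than the calculated value. The potential stands in for ωB97M-V in def2-TZVPD. The reaction energy is uphill only because nothing solvates the ions in the gas phase: in a polar solvent such a ring closure runs downhill, to the ammonium salt.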